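Let us put the step on the board: `CC(C)C[c:2]1[n:8][n:6][cH:1][n:3][n:11]1.C[C:10]#[CH:7]>>CC(C)C[C@@:2]12[N:8]=[N:6][C@@H:1]([N:3]=[N:11]1)[C:10](C)=[CH:7]2`. The step drawn here, read from left to right, is a Diels-Alder reaction of an azine with an alkyne. Partner A is `CC(C)C[c:2]1[n:8][n:6][cH:1][n:3][n:11]1`, which bears C1, C2, N3, N6, N8 and N11, and partner B is `[CH:7]#[C:10]C`, which bears C7 and C10.

The forecaster thought at once that the four ring nitrogens of partner A would pull its frontier orbitals down and make the ring eager to take electron density from the triple bond. It reasoned that the methyl group of partner B would be only a mild donor, so the pairing should be moderately matched.

Now we read the drawing with care. Partner A is a six-membered ring in which C1 carries a hydrogen and C2 carries the isobutyl group. In partner B, C7 is the terminal alkyne carbon and C10 carries the methyl group. Two bonds form, C2-C7 and C1-C10. In the product as drawn, N8-N6 and N11-N3 rise to double bonds, and C7 and C10 stay joined by a double bond.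

The forecaster expected the two new bonds to differ. It took C10 to carry the larger coefficient in the occupied orbital of the alkyne (probably a mistake, as a methyl group usually puts that on the terminal carbon, here C7), so it expected C1-C10 to be the more advanced bond. The forecaster reasoned that the isobutyl group on C2 would make C2-C7 lag somewhat, and it expected C1-C10 to be the shorter bond at the transition state. It expected only a slight difference, since neither partner should be strongly polarized.

On the height of the climb, the forecaster thought that an unactivated alkyne would meet an accessible but nontrivial barrier, and it expected the isobutyl group to add slightly to that barrier. The forecaster concluded that the saddle point should sit early because it expected a modest barrier and a strongly exothermic course toward nitrogen loss downstream.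

Now to the calculation, and to the forming bonds. The optimised saddle point has a C2-C7 distance of 2.14 Å at the transition state. The forecast of 2.34 Å for C2-C7 turned out 0.20 Å too long. At the other end of the ring, we find a C1-C10 distance of 2.21 Å. The forecast of 2.22 Å for C1-C10 turned out 0.01 Å too long, which counts as a hit. C1-C10 at the transition state, 2.21 Å, is longer than C2-C7, 2.14 Å. The forecast that C1-C10 would be the shorter of the two does not hold. Beside these we write a C2-C7 distance of 1.49 Å at the product end of the path and a C1-C10 distance of 1.50 Å.

Before any energy, we fix the convention on the board: the setting, unless another is named: electronic energy, ωB97M-V/def2-TZVP//B3LYP-D3(BJ)/def2-SVP, the gas phase, with a barrier measured from the complex of the two partners. Which pairing of frontier orbitals lies closer? The gap from the HOMO of partner A to the LUMO of partner B at B3LYP-D3(BJ)/def2-SVP, 7.8 eV, is larger than the gap from the HOMO of partner B to the LUMO of partner A at B3LYP-D3(BJ)/def2-SVP, 4.3 eV.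

Next, what does it cost to bring the two partners into their saddle-point shapes? The electronic distortion energy of partner A at B3LYP-D3(BJ)/def2-SVP in the gas phase, 18.8 kcal/mol, is larger than that of partner B, 11.2 kcal/mol. Against that cost stands an electronic interaction energy of -16.0 kcal/mol between the two distorted partners at the transition state at B3LYP-D3(BJ)/def2-SVP in the gas phase. The climb then comes out as a barrier of 14.1 kcal/mol in electronic energy above the separated molecules at B3LYP-D3(BJ)/def2-SVP in the gas phase. The second barrier on our board is a barrier of 23.0 kcal/mol in electronic energy above the complex of the two partners at ωB97M-V/def2-TZVP//B3LYP-D3(BJ)/def2-SVP in the gas phase. The blind forecast of 22.0 kcal/mol for the barrier in electronic energy above the complex of the two partners at ωB97M-V/def2-TZVP//B3LYP-D3(BJ)/def2-SVP in the gas phase turned out 1.0 kcal/mol too low, which counts as a hit. Across the whole step, the calculation has a reaction energy of -32.4 kcal/mol in electronic energy between the minima at the two ends of the path at ωB97M-V/def2-TZVP//B3LYP-D3(BJ)/def2-SVP in the gas phase.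

That leaves the look of the saddle point itself. By bond order is meant the Wiberg bond order in the IAO basis, by charge the IAO charge, at B3LYP-D3(BJ)/def2-SVP. The two nitrogen bridges show N11-N3 with a bond order of 1.59 at the transition state and N8-N6 with a bond order of 1.59, and between the alkyne carbons we find C7-C10 with a bond order of 2.47. How far have the two new bonds come? C2-C7 has made 33% of its change in bond order, and C1-C10 has made 30% of its change in bond order. C2-C7 and C1-C10 are about equally far along at the transition state, and along the path C2-C7 and C1-C10 change together. The path has a single stage. On average the two forming bonds stand at 32% of their change in bond order at the transition state, with a synchronicity of 0.94 at the transition state. The blind forecast that the transition state would be early holds: the saddle point is early.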